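Question: for the hydrogen shift `CCOC(=O)[C@@H:8]1C[CH:4]=[CH:7][CH:3]=[CH:6]1>>CCOC(=O)[C:8]1=[CH:6][CH:3]=[CH:7][CH2:4]C1`, how does the computed barrier differ among the levels applied to the same set of optimised structures?

Answer. H8-C8 breaks and H8-C4 forms. Around these two events the double bonds of the ring are redrawn: C8-C6 rises to a double bond, C6-C3 drops to a single bond, C3-C7 rises to a double bond, and C7-C4 drops to a single bond. The reactant `CCOC(=O)[C@H:8]1[CH:6]=[CH:3][CH:7]=[CH:4]C1` carries H8 on C8, the ring carbon that also bears the ester group. In the product `CCOC(=O)[C:8]1=[CH:6][CH:3]=[CH:7][CH2:4]C1` that hydrogen stands on C4, and C8 has become one end of the diene, still attached to the ester group. The six-membered ring stays closed throughout, and the ethyl ester takes no part in the list of changing bonds. In the transition state, the ester carbonyl group is s-trans to the forming C8-C6 double bond.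

The saddle point and the minima on both sides were optimised at B3LYP-D3(BJ)/def2-SVP; every other level enters as a single point on those structures. Two things are open. What does going from the geometry's own level to each of the other levels do to the barrier? And how high is the barrier at each of them?

A convention comes before any energy: what follows is electronic energy at B3LYP-D3(BJ)/def2-SVP in the gas phase wherever nothing else is named, with each barrier counted from the reactant at its lowest located minimum.

The shifts come next, one level after another. Without the dispersion term, in electronic energy in the gas phase, the change from B3LYP-D3(BJ)/def2-SVP to B3LYP/def2-SVP//B3LYP-D3(BJ)/def2-SVP moves the barrier, counted from the reactant at its lowest located minimum, by 0.5 kcal/mol, which counts as about the same. For the next level, in electronic energy in the gas phase, the change from B3LYP-D3(BJ)/def2-SVP to PBE0-D3(BJ)/def2-TZVP//B3LYP-D3(BJ)/def2-SVP lowers the barrier, counted from the reactant at its lowest located minimum, by 1.4 kcal/mol. Then, in electronic energy in the gas phase, the change from B3LYP-D3(BJ)/def2-SVP to ωB97X-D/def2-SVP//B3LYP-D3(BJ)/def2-SVP raises the barrier, counted from the reactant at its lowest located minimum, by 2.1 kcal/mol. Finally, in electronic energy in the gas phase, the change from B3LYP-D3(BJ)/def2-SVP to ωB97X-D/def2-TZVP//B3LYP-D3(BJ)/def2-SVP raises the barrier, counted from the reactant at its lowest located minimum, by 2.9 kcal/mol.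

Now the heights themselves, in the same order of levels: the barrier in electronic energy above the reactant at its lowest located minimum in the gas phase, always with the saddle point and the minima on both sides as optimised at B3LYP-D3(BJ)/def2-SVP, comes to 38.7 kcal/mol at B3LYP-D3(BJ)/def2-SVP, 39.2 kcal/mol at B3LYP/def2-SVP, 37.3 kcal/mol at PBE0-D3(BJ)/def2-TZVP, 40.7 kcal/mol at ωB97X-D/def2-SVP and 41.5 kcal/mol at ωB97X-D/def2-TZVP.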